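What sits on and around the reacting atoms? In the hydrogen member, `C/[C:4](N)=[CH:5]/[C:1](=O)[CH2:7]O`, the carbonyl carbon C1 carries the hydroxymethyl carbon C7 and is bonded to C5. C5 is double-bonded to C4, and C4 bears a methyl group and an amino group. The methyl member, `C/[C:5]([C:1](=O)[CH2:7]O)=[C:4](\C)N`, has the same skeleton.

Which bonds must change? In the products, `C[C:4](N)([CH:5]=[C:1]=O)[CH2:7]O` and `C[C:5](=[C:1]=O)[C:4](C)(N)[CH2:7]O`, C7 stands on C4 in place of C1. C7-C1 breaks and C7-C4 forms. C4-C5 drops to a single bond, and C1-C5 rises to a double bond, which leaves C5, C1 and the oxygen as a cumulated unit. The four reacting atoms C1, C5, C4 and C7 form a ring at the transition state.

What is changed, and where? The group on C5 is hydrogen in one reaction and methyl in the other. C5 gains and loses no neighbour. It is bonded to both C1 and C4, the two atoms between which C7 is exchanged.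

What would one expect from the structures alone? The forecaster reasoned that a methyl group on C5 would be squeezed between the acyl group and the substituted C4, that this would twist and destabilise the reactant, and that the climb would shrink. The forecaster argued that the same methyl should donate into the developing cumulated system and stabilise the transition state. The forecaster thought that the extra contacts near C7 at the transition state and next to the quaternary C4 in the product would weigh against this, but that they would count for less.

How are the energies counted? Throughout, barriers are counted from the reactant as the data set optimised it on its own; unless something else is named they are given in electronic energy, in the gas phase, at B3LYP-D3/TZVP. The energies are the RGD1 data set's own, at B3LYP-D3/TZVP; the set assigned each saddle point to its reaction with a trained classifier and reports no path followed from any of them at a DFT level; bond orders and charges are ours, at B3LYP-D3(BJ)/def2-SVP on the data set's geometries.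

What does the change do to the barrier? The calculation gives this result: the barrier in electronic energy at B3LYP-D3/TZVP in the gas phase (above the reactant as the data set optimised it on its own) of the methyl member lies 4.0 kcal/mol below that of the hydrogen member. On which member it is: the blind forecast that the methyl member would have the lower barrier holds: the barrier in electronic energy at B3LYP-D3/TZVP in the gas phase (above the reactant as the data set optimised it on its own) for the hydrogen member, 78.1 kcal/mol, is higher than that for the methyl member, 74.1 kcal/mol. On the size of the gap: the blind forecast of 2.0 kcal/mol for the gap by which the methyl member would lie below the other, both barriers taken in electronic energy at B3LYP-D3/TZVP in the gas phase (above the reactant as the data set optimised it on its own), came out 2.0 kcal/mol too small, which counts as a hit.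

How long are the two bonds to C7 at each saddle point? In the calculated geometry, C7-C4 at the transition state of the hydrogen member, 2.28 Å, is longer than C7-C1, 2.06 Å. With the methyl group in place, C7-C1 at the transition state of the methyl member, 2.03 Å, is shorter than C7-C4, 2.27 Å.

How do the two saddle points look side by side? Here by bond order is meant the Wiberg bond order in the IAO basis, at B3LYP-D3(BJ)/def2-SVP on the data set's geometries. On that measure and on the distances, the two members are about the same in the C7-C4 distance, the C7-C1 distance, the share of its change in bond order that C7-C4 has made and the share of its change in bond order that C7-C1 has made, all at the transition state. The calculation also finds that the transition state is central in both members.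

What separates the two sides of each step? According to the calculation, the reaction energy in electronic energy at B3LYP-D3/TZVP in the gas phase (between the molecules of the two sides, each as the data set optimised it on its own) for the hydrogen member, 27.3 kcal/mol, is higher than that for the methyl member, 23.8 kcal/mol.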